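`Br[C:6](=[CH2:5])[CH:9]=[O:7].CS[CH:4]=[CH2:8]`

How high is the barrier of this step at three levels of theory, all taken on one set of optimised structures, and what does each change of level do to it?

The ring at the saddle point holds six reacting atoms, C5, C6, C9, O7, C4 and C8, and they come from the two molecules on the left of `Br[C:6](=[CH2:5])[CH:9]=[O:7].CS[CH:4]=[CH2:8]>>CS[C@H:4]1[O:7][CH:9]=[C:6](Br)[CH2:5][CH2:8]1`. The step drawn here, read from left to right, is a hetero-Diels-Alder reaction of a heterodiene with an alkene. In the first molecule, C5 is the methylene end next to C6, which carries the bromine, and C9 is the aldehyde carbon with O7 on it. In the second, C4 carries the methylthio group and C8 is the methylene end. Two bonds form, C5-C8 and O7-C4. C6-C9 rises to a double bond, while C5-C6, C9-O7 and C8-C4 each drop to a single bond. The transition state is endo.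

The saddle point and the minima on both sides were optimised at B3LYP-D3(BJ)/def2-SVP. M06-2X/def2-TZVP and PBE0-D3(BJ)/def2-SVP enter as single points on those geometries. What does each of these two levels do to the barrier? How high is the barrier at each of the three? And which reaction energy does each give?

One convention runs through what comes: unless the sentence names something else, read every energy as electronic energy at B3LYP-D3(BJ)/def2-SVP in the gas phase and every barrier as measured from the separated molecules. Take the shifts before the barriers. From B3LYP-D3(BJ)/def2-SVP to M06-2X/def2-TZVP//B3LYP-D3(BJ)/def2-SVP the barrier, counted from the separated molecules, rises by 7.3 kcal/mol; both barriers are in electronic energy in the gas phase. For the other single point, from B3LYP-D3(BJ)/def2-SVP to PBE0-D3(BJ)/def2-SVP//B3LYP-D3(BJ)/def2-SVP the barrier, counted from the separated molecules, falls by 2.6 kcal/mol; both barriers are in electronic energy in the gas phase.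

Now the barriers themselves, in the same order of levels. The level of the geometry gives the step a barrier that comes to 3.7 kcal/mol in electronic energy above the separated molecules at B3LYP-D3(BJ)/def2-SVP in the gas phase. The first single point assigns the same saddle point a barrier that comes to 11.0 kcal/mol in electronic energy above the separated molecules at M06-2X/def2-TZVP//B3LYP-D3(BJ)/def2-SVP in the gas phase. The second single point assigns it a barrier that comes to 1.1 kcal/mol in electronic energy above the separated molecules at PBE0-D3(BJ)/def2-SVP//B3LYP-D3(BJ)/def2-SVP in the gas phase. That same single point also yields a barrier that comes to 10.0 kcal/mol in electronic energy above the complex of the two partners at PBE0-D3(BJ)/def2-SVP//B3LYP-D3(BJ)/def2-SVP in the gas phase. Keep basis-set superposition in mind: with a double-zeta basis, partners that sit close use each other's basis functions, so the complex and the saddle point both come out a few kcal/mol too low relative to the separated molecules.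

Now the two ends of the step, `C=C(Br)C=O` with `C=CSC` on one side and `CS[C@@H]1CCC(Br)=CO1` on the other. Between them stands a reaction energy that comes to -35.2 kcal/mol in electronic energy between the separate, relaxed molecules of the two sides at B3LYP-D3(BJ)/def2-SVP in the gas phase. The first single point puts a reaction energy that comes to -34.7 kcal/mol in electronic energy between the separate, relaxed molecules of the two sides at M06-2X/def2-TZVP//B3LYP-D3(BJ)/def2-SVP in the gas phase between the same two ends. The second yields a reaction energy that comes to -44.0 kcal/mol in electronic energy between the separate, relaxed molecules of the two sides at PBE0-D3(BJ)/def2-SVP//B3LYP-D3(BJ)/def2-SVP in the gas phase.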